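Two bonds break in `COC(OC)[c:2]1[n:3][n:9][n:6](-c2ccccc2)[n:4]1>>COC(OC)[C:2]#[N+:4][N-:6]c1ccccc1.[N:3]#[N:9]`: C2-N3 and N6-N9, and no bond forms between atoms that were unconnected on the left. The step drawn here, read from left to right, is a loss of dinitrogen from a 2-substituted tetrazole to a nitrile imine.

Reactant side, one molecule: a five-membered ring of four nitrogen atoms and one carbon atom. Ring sequence, for my own later use: C2, N3, N9, N6, N4, with N4 joined back to C2. C2 carries a dimethoxymethyl group, and N6 carries a phenyl ring. On one side of the ring, the two breaking bonds flank the N3-N9 pair; on the other side, they flank N4.

Product side, two molecules. Cutting C2-N3 and N6-N9 opens the ring at both places and splits it into two pieces of chain. One is dinitrogen: N3 has lost its bond to C2, N9 has lost its bond to N6, and each of these atoms now has the other as its sole partner, drawn with a triple bond between them. The other is the nitrile imine, an open chain running C2, N4, N6. C2-N4 is drawn there as a triple bond. Note the formal charges on this chain: plus on N4, minus on N6, where the reactant is drawn with none. Both products are neutral overall, dinitrogen with no formal charges and the chain through its two opposite ones. The phenyl ring is the sole ring on the product side.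

A single level serves throughout, B3LYP-D3(BJ)/def2-SVP in the gas phase, for geometries and harmonic frequencies too; throughout this class one molecule becomes two; both reaction energies are differences between the separate, relaxed molecules of the two sides, product side less reactant side; each species counts as an ideal gas at 1 atm, 298.15 K. This step's reaction energy is 21.0 kcal/mol in electronic energy and 5.5 kcal/mol in free energy: a correction of -15.5 kcal/mol. The entropy term alone comes to -12.5 kcal/mol: two molecules move and turn freely where one did, and what was vibration is now free motion; the remaining -3.0 kcal/mol of the correction comes from zero-point energy and thermal enthalpy. Over 8,144 computed steps of every class in which one molecule becomes two (up to 24 non-hydrogen atoms), the median of the corrections is -15.1 kcal/mol and four in five fall between -17.1 kcal/mol and -13.3 kcal/mol; a step of an unknown class can go by this: take 15.1 kcal/mol off its electronic reaction energy, give or take 2.0 kcal/mol. The margin is too narrow for some kinds of splitting, though, which take off about 18 kcal/mol. Within the class, over 274 counted steps, the correction has its median at -16.5 kcal/mol; -17.2 kcal/mol to -15.7 kcal/mol holds four of five; this step's own correction lies over that range. With the class known, take 16.5 kcal/mol off a further step's electronic reaction energy to get the one in free energy, with a margin of 0.8 kcal/mol, as far as that range reaches from the median; the margins told here describe the correction's spread, not the reaction energy's accuracy. This step by the coarser rule: 5.9 kcal/mol, against 5.5 kcal/mol from the calculation, a gap of 0.4 kcal/mol, inside that rule's margin of 2.0 kcal/mol. Worked with the class's median, 21.0 kcal/mol less 16.5 kcal/mol comes to 4.5 kcal/mol, 1.0 kcal/mol from the computed 5.5 kcal/mol, outside the class's margin of 0.8 kcal/mol; here the coarser rule comes nearer.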